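Groups at the reacting atoms, straight off the drawing: `Br[C:2]#[N+:5][O-:8].CO[C:1]1=[CH:9]CCCC1=O>>CO[C@:1]12C(=O)CCC[C@H:9]1[O:8][N:5]=[C:2]2Br`.

As drawn, from left to right, this step is a 1,3-dipolar cycloaddition of a nitrile oxide to an alkene.

In the nitrile oxide `[O-:8][N+:5]#[C:2]Br`, C2 carries a bromine and a triple bond joins it to N5, which carries O8; N5 is formally positive and O8 formally negative. The alkene `CO[C:1]1=[CH:9]CCCC1=O` is a ring of six carbons with its double bond C1-C9 inside the ring. C1 carries a methoxy group and is bonded to the ring's ketone carbon. C9 carries one hydrogen and is bonded to a ring methylene.

Two bonds form: C2-C1 joins the nitrile oxide carbon to the methoxy-bearing carbon, and O8-C9 joins the oxygen to the carbon with the hydrogen. In the same step C1-C9 drops to a single bond and C2-N5 drops to a double bond. The drawn product has no formal charges on N5 and O8. Its new ring, made of C1, C2, N5, O8 and C9, shares the bond C1-C9 with the old ring, and C1 and C9 are both drawn as stereocentres.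

No structure was relaxed in a solvent model: each such model acts on the gas-phase geometries as they are; as its zero a barrier has the separated molecules; every barrier here is an electronic energy at B3LYP-D3(BJ)/def2-SVP.

For this step a barrier of 7.0 kcal/mol in the gas phase stands beside one of 9.2 kcal/mol in a conductor-like polarizable continuum model of acetonitrile, and the shift is +2.2 kcal/mol.

Among the steps counted for the class, 1,540 in all, the shifts centre on a median of +1.6 kcal/mol, with eight of ten inside +0.8 kcal/mol to +3.0 kcal/mol; this step is one of the counted; it lies within that span.

Should a further step of the class come up, the barrier in the conductor-like model of acetonitrile is estimated as the one in the gas phase plus 1.6 kcal/mol; the margin on that is 1.4 kcal/mol (so far does the span reach from its median); the margin tells how well the one medium's barrier can stand in for the other's, nothing on the continuum model's accuracy; more than half of the median shift is margin here (1.4 kcal/mol of 1.6 kcal/mol): the direction carries to a further step, the size much less so.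

With this step's own numbers the rule reads 7.0 kcal/mol plus 1.6 kcal/mol, or 8.6 kcal/mol; in the conductor-like model of acetonitrile the calculation finds 9.2 kcal/mol; the gap, 0.6 kcal/mol, lies inside the margin; with nothing added the gap would be 2.2 kcal/mol.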